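At the reactant end of the path stands a four-membered ring, and the thing to establish at once is what is actually drawn: `O=[C:6]1[CH:3]=[C:8](OC(F)(F)F)[C@H:7]1F`. The ring atoms are C6, C3, C8 and C7. C6 carries the carbonyl oxygen. C3 bears one hydrogen and is double-bonded to C8. C8 carries the trifluoromethoxy group. C7 bears a hydrogen and the fluorine, and its bonds to C8 and C6 close the ring.

What has to change? The two sides, set next to each other, say it: `O=[C:6]1[CH:3]=[C:8](OC(F)(F)F)[C@H:7]1F>>O=[C:6]=[CH:3]/[C:8](OC(F)(F)F)=[CH:7]/F`. Read atom by atom, C6-C7 breaks, and the ring is lost with it. C6-C3 rises to a double bond. C8-C7 rises to a double bond. C3-C8 drops to a single bond. That makes one bond broken, none formed, and three that change between single and double. On the right stands an open chain of the same four carbons, in the sequence C6, C3, C8, C7, with C6 doubly bonded to both its oxygen and C3. Each substituent stays on its carbon.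

The step drawn here, read from left to right, is an electrocyclic ring opening of a cyclobutenone to a vinylketene.

The drawing fixes which bonds change and nothing more, and a careful reader will want each of the remaining matters settled separately. How high is the barrier? Where along the path does the transition state lie? Is there a halt anywhere on the way? How do the two ends of the path compare in energy?

None of these can be answered until the terms are fixed: energies are given in electronic energy at B3LYP-D3(BJ)/def2-SVP in the gas phase, unless something else is named, and a barrier is counted from the minimum at the reactant end of the path. For the bonds, the charges are IAO charges and the bond orders are of Wiberg's kind, in the IAO basis.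

The bond to keep in view is C6-C7. What do C6 and C7 look like at a definite point of the path? 23% into the stretch of the path in which the bonds change, the electronic energy at B3LYP-D3(BJ)/def2-SVP in the gas phase stands at 11.5 kcal/mol above the minimum at the reactant end of the path; C6-C7 is 1.74 Å long (bond order 0.77).

One point settles little, so the next thing to pin down is a place on the path for the breaking bond itself. How far along does it reach its midway mark? C6-C7 is half changed at 54% of the stretch of the path in which the bonds change.

That is a statement about one bond, and the saddle point has to be located separately. Where does it come? The transition state comes at 59% of that stretch. What is the state of C6-C7 at that place? 59% into the stretch of the path in which the bonds change, the electronic energy at B3LYP-D3(BJ)/def2-SVP in the gas phase stands at 21.1 kcal/mol above the minimum at the reactant end of the path; C6-C7 is 2.11 Å long (bond order 0.39).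

How high is this saddle point, and does a second method give the same height? The climb comes out as a barrier in electronic energy above the minimum at the reactant end of the path at B3LYP-D3(BJ)/def2-SVP in the gas phase that comes to 21.1 kcal/mol. Beside it stands a barrier in electronic energy above the minimum at the reactant end of the path at ωB97M-V/def2-TZVP//B3LYP-D3(BJ)/def2-SVP in the gas phase that comes to 25.2 kcal/mol.

A height still leaves open how the saddle point sits between the two ends of the bond changes. Does it lean toward either side? Judged by how far the bond changes have come, the transition state is central.

Did the path stop anywhere on the way, at some intermediate between ring and chain? The path runs in one stage.

One more look at the molecule remains. How much is left of C6-C7 where the bond changes run out? 100% into the stretch of the path in which the bonds change, the electronic energy at B3LYP-D3(BJ)/def2-SVP in the gas phase stands at 10.0 kcal/mol above the minimum at the reactant end of the path; C6-C7 is 2.54 Å long (bond order 0.09).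

The point at 100% of that stretch is not the path's end: its energy stands 10.2 kcal/mol above the minimum at the product end of the path. The calculation finds a reaction energy of -0.2 kcal/mol in electronic energy between the minima at the two ends of the path at B3LYP-D3(BJ)/def2-SVP in the gas phase.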